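For `CC(C)[C:7](=[O:9])[N:2](C)[SiH:3](C)C>>CC(C)/[C:7]([O:9][SiH:3](C)C)=[N:2]\C`, the bonds to make and break are these: Si3-O9 has to form and Si3-N2 has to break. As drawn, from left to right, this step is a 1,3-shift of a silyl group from nitrogen to oxygen.

Start with the reactant, an amide whose nitrogen carries a silyl group. C7 is the carbonyl carbon: it bears an isopropyl group, a double bond to O9 and a single bond to N2. O9 is terminal here, bonded to C7 alone. N2 has three single bonds, one each to C7, to a methyl group and to Si3. Si3 has four single bonds: one to N2, one to a hydrogen and two to methyl groups, so the group in play is a dimethylsilyl group. Neither structure carries a formal charge as drawn. Reactant and product are isomers, with one molecule on each side of the arrow. Note for later: the hydrogen on silicon is a spectator as drawn, and nothing changes inside the isopropyl group or the methyl groups.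

The product is an imidate with the silyl group on oxygen. N2-C7 rises to a double bond and C7-O9 drops to a single bond. O9 now bears C7 and Si3, N2 now bears C7 and its methyl group, and Si3 has its hydrogen and two methyl groups beside the new bond to oxygen. C7 keeps its three neighbours.

B3LYP-D3(BJ)/def2-SVP, gas phase, for energies, geometries and harmonic frequencies alike; in this class one molecule passes through the saddle point, and both barriers count from the reactant at its lowest located minimum. Zero-point energy is what a molecule's vibrations keep at absolute zero; a barrier takes in its change from starting point to saddle point. A correction of -0.8 kcal/mol leads from 14.9 kcal/mol in electronic energy to 14.1 kcal/mol with zero-point energy. Over 104 counted reactions of the class: a median of -0.5 kcal/mol, -0.8 kcal/mol to -0.3 kcal/mol for four in five. Among these reactions a correction of -0.5 kcal/mol brought the electronic barrier to the one with zero-point energy, within a margin of 0.3 kcal/mol, in at least four cases in five. 14.9 kcal/mol less 0.5 kcal/mol leaves 14.4 kcal/mol; computed: 14.1 kcal/mol; the gap, 0.3 kcal/mol, lies inside the margin.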